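`F[C:4]([CH:1]=[CH2:7])=[CH2:6].O=C1C=C(Br)C(=O)[CH:8]=[CH:2]1`

Six carbon atoms carry every change in this step, and at the saddle point the reacting atoms C7, C1, C4, C6, C2 and C8 form a ring of six atoms, in the endo arrangement. The diene `[CH2:7]=[CH:1][C:4](=[CH2:6])F` brings C7, C1, C4 and C6, with the fluorine atom on C4. The bromoquinone `O=C1[CH:2]=[CH:8]C(=O)C(Br)=C1` brings C8 and C2, the pair of ring carbons that bear hydrogen and lie between the two carbonyl groups, opposite the side with the bromine atom.

What do the drawn structures demand? C7-C8 forms and C6-C2 forms. C7-C1 drops to a single bond, C4-C6 drops to a single bond and C8-C2 drops to a single bond, while C1-C4 rises to a double bond. The product is `O=C1C=C(Br)C(=O)[C@@H:8]2[CH2:7][CH:1]=[C:4](F)[CH2:6][C@H:2]12`, in which a new ring of six carbon atoms is fused to the quinone ring along C8-C2.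

Where do the geometries come from? The saddle point and the minima on both sides were optimised at B3LYP-D3(BJ)/def2-SVP in the gas phase, and each further level is a single point on those structures.

How is the energy counted? Throughout, energies are given in electronic energy at B3LYP-D3(BJ)/def2-SVP in the gas phase, unless something else is named, and a barrier is counted from the separated molecules.

How high is the barrier at the geometry's own level, and what do the two further levels say of the same saddle point? In the calculation, with the saddle point and the minima on both sides kept as optimised at B3LYP-D3(BJ)/def2-SVP, the barrier in electronic energy above the separated molecules in the gas phase comes to 7.4 kcal/mol at B3LYP-D3(BJ)/def2-SVP, 6.8 kcal/mol at B3LYP-D3(BJ)/6-31G(d) and 14.2 kcal/mol at ωB97M-V/def2-TZVP.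

What does the step release? At the geometry's own level the result is a reaction energy in electronic energy between the separate, relaxed molecules of the two sides at B3LYP-D3(BJ)/def2-SVP in the gas phase that comes to -43.5 kcal/mol. With the second basis set there is a reaction energy in electronic energy between the separate, relaxed molecules of the two sides at B3LYP-D3(BJ)/6-31G(d)//B3LYP-D3(BJ)/def2-SVP in the gas phase that comes to -42.6 kcal/mol. The third level yields a reaction energy in electronic energy between the separate, relaxed molecules of the two sides at ωB97M-V/def2-TZVP//B3LYP-D3(BJ)/def2-SVP in the gas phase that comes to -45.1 kcal/mol.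

How do the barriers stand against the geometry's own level? Going from B3LYP-D3(BJ)/def2-SVP to B3LYP-D3(BJ)/6-31G(d)//B3LYP-D3(BJ)/def2-SVP, in electronic energy in the gas phase, moves the barrier, counted from the separated molecules, by 0.5 kcal/mol, which counts as about the same. For the remaining level, going from B3LYP-D3(BJ)/def2-SVP to ωB97M-V/def2-TZVP//B3LYP-D3(BJ)/def2-SVP, in electronic energy in the gas phase, raises the barrier, counted from the separated molecules, by 6.8 kcal/mol.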